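What barrier, and what lengths of the changing bonds at the saddle point, belong to the step `[cH:8]1[c:2](NS(=O)(/C=C/c2c(cc(cc2OC)OC)OC)=O)ccc(OC)[c:10]1[O:3][CH2:7][CH:4]=[CH2:6]>>O(C)C1[C:10](=[O:3])[C@@H:8]([CH2:6][CH:4]=[CH2:7])[C:2](NS(/C=C/c2c(cc(cc2OC)OC)OC)(=O)=O)=CC=1`?

The forecaster could see the structures, the bonds that change and what was asked; it could see no number of the calculation. This is the Claisen rearrangement of an allyl aryl ether. In the reactant O3 joins the ring carbon C10 to the allyl group through C7, and the allyl double bond lies between C4 and C6. The ring carbon C8 stands between C10 and C2, and C2 bears the sulfonamide nitrogen. In the product C7-O3 has broken and C6-C8 has formed, so that C8 carries the allyl group beside its hydrogen. O3 is now a carbonyl oxygen on C10, and the allyl double bond lies between C4 and C7.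

The forecaster reasoned that the ring would give up its aromatic character in the product in exchange for a carbonyl group and a new carbon-carbon bond. It concluded that the barrier should be high for that reason. The forecaster judged that the substituents would play no direct part in the step. It argued that the lone pair of the sulfonamide nitrogen could help the developing dienone, but that the group should have only a small electronic effect on the ether oxygen. The remote styrylsulfonyl and trimethoxyphenyl parts should act as spectators. For the geometry it pictured a loose transition state, with C7-O3 stretched. Because the aromatic ring should resist attack, the forecaster expected C6-C8 to remain long there.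

Now the calculation. Both energies and geometries were obtained with OrbMol v2 (a neural network potential). The zero is the starting minimum, with gas-phase electronic energy. The calculation shows a barrier that comes to 37.4 kcal/mol. The blind guess of 36.5 kcal/mol for the barrier came out 0.9 kcal/mol too low. Between the two sides of the step stands a reaction energy of 6.5 kcal/mol from the first minimum to the last. The barrier rests on one starting conformer.

The next question is the geometry of the saddle point. Wiberg bond orders were taken from GFN2-xTB. Around the ring carbons and the oxygen, the saddle point shows an O3-C10 bond order of 1.43 at the saddle point, a C10-C8 bond order of 1.21 and a C8-C2 bond order of 1.20. The allyl chain there has a C4-C7 bond order of 1.47 and a C6-C4 bond order of 1.46.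

The breaking bond comes next. The reactant has C7-O3 at 1.44 Å at the path's reactant end. The saddle point has a C7-O3 bond order of 0.35 at the saddle point and a C7-O3 distance of 2.03 Å at the saddle. The forecast of 2.12 Å for C7-O3 was 0.09 Å too long.

That leaves the new carbon-carbon bond. The product has a C6-C8 length of 1.56 Å at the product end of the path. The saddle point has a C6-C8 bond order of 0.37 in the transition structure and a C6-C8 distance of 2.14 Å in the transition structure. The forecast of 2.35 Å for C6-C8 came out 0.21 Å too long. The potential was trained to match ωB97M-V/def2-TZVPD. To match DFT on steps of this kind, the energy of the saddle point was lowered by three tenths of a kcal/mol.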